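The forecaster thought of the five-membered ring on the left of the drawing. That drawing is `N#Cc1cccc([C:9]2=[C:10](F)[C:3](=[O:8])[C:2](=[O:7])[O:4]2)c1>>N#Cc1cccc([C:9]([C:10](F)=[C:3]=[O:8])=[O:4])c1.[C-:2]#[O+:7]`.

The step drawn here, read from left to right, is a loss of carbon monoxide from a furan-2,3-dione to an alpha-oxoketene.

What do the structures themselves say? The ring runs through C9, C10, C3, C2 and O4. C2 carries O7 as a carbonyl oxygen, and C3 carries O8 in the same way. C10 bears the fluorine, and C9 bears the aryl ring with its cyano group. Two bonds must break, O4-C2 and C2-C3, and these are the two ring bonds of C2. That sets C2 and O7 free as carbon monoxide. O4-C9 rises to a double bond, C3-C10 rises to a double bond, C2-O7 rises to a triple bond and C10-C9 drops to a single bond.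

How should the two breaking bonds behave? The forecaster reasoned that O4 would be conjugated into the C2 carbonyl in the reactant. It reasoned that O4-C2 would have partial double character and would resist stretching. The forecaster thought C2-C3 weak because the two adjacent carbonyl carbons would repel each other. It reasoned that breaking C2-C3 would let C3 relax toward the linear ketene. It expected C2-C3 to be clearly but incompletely broken at the transition state. It expected O4-C2 to be well on its way too.

How high should the climb be? The forecaster reasoned that the fluorine and the cyano-bearing aryl ring would withdraw electrons and lower the cost slightly. It thought carbon monoxide a stable fragment to lose. It assumed that the driving force would be mainly entropic.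

What should the transition state look like? Both bonds should be substantially but incompletely broken there, and the ketene geometry should be only partly developed. The forecaster concluded that the transition state should sit midway between reactant and products.

Now the climb itself. The level is ωB97M-V/def2-TZVP//B3LYP-D3(BJ)/def2-SVP in the gas phase, the energies are given in free energy (harmonic, 1 atm) and a barrier is counted from the reactant at its lowest located minimum, unless something else is named. For this step the calculation gives a 27.5 kcal/mol barrier above the reactant at its lowest located minimum, in free energy (harmonic, 1 atm) at ωB97M-V/def2-TZVP//B3LYP-D3(BJ)/def2-SVP in the gas phase. The blind forecast of 29.0 kcal/mol for the barrier in free energy (harmonic, 1 atm) above the reactant at its lowest located minimum at ωB97M-V/def2-TZVP//B3LYP-D3(BJ)/def2-SVP in the gas phase lies 1.5 kcal/mol over the calculated value and counts as a hit. Between the two sides of the drawing lies a 6.0 kcal/mol reaction energy between the separate, relaxed molecules of the two sides, in free energy (harmonic, 1 atm) at ωB97M-V/def2-TZVP//B3LYP-D3(BJ)/def2-SVP in the gas phase.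

How long is the carbon-oxygen bond at the top of that climb? The reactant holds O4-C2 at 1.39 Å at the reactant end of the path, and the computed saddle point holds O4-C2 at 2.26 Å at the transition state. The forecast of 2.05 Å for O4-C2 is 0.21 Å shorter than the calculated value.

And the carbon-carbon bond? Its two ends of the story are C2-C3 at 1.55 Å at the reactant end of the path and C2-C3 at 2.23 Å at the transition state. The forecast of 1.80 Å for C2-C3 is 0.43 Å shorter than the calculated value.

Where does the charge sit along the way? Charges are IAO charges and bond orders are Wiberg bond orders in the IAO basis, at B3LYP-D3(BJ)/def2-SVP. The reactant has O4 with a charge of -0.32 e at the reactant end of the path, and the optimised saddle point has O4 with a charge of -0.42 e at the transition state. The departing carbon appears as C2 with a charge of 0.47 e at the reactant end of the path and as C2 with a charge of 0.24 e at the transition state. Its ring neighbour appears as C3 with a charge of 0.27 e at the reactant end of the path and as C3 with a charge of 0.42 e at the transition state.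

How far have the bonds come at the saddle point? The path has a single stage, and along the path O4-C2 changes before C2-C3. The two breaking bonds show an O4-C2 bond order of 0.15 at the transition state and a C2-C3 bond order of 0.25. The open chain shows an O4-C9 bond order of 1.63, a C3-C10 bond order of 1.43 and a C10-C9 bond order of 1.14. The two carbonyl units show a C2-O7 bond order of 2.46 and a C3-O8 bond order of 2.03. O4-C2 stands at 86% of its change in bond order, and C2-C3 stands at 72% of its change in bond order. On average the two breaking bonds stand at 79% of their change in bond order, with a synchronicity of 0.91 at the transition state. The blind forecast that the transition state would be central does not hold: this is a late transition state.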